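`FC(F)(F)Oc1ccc[c:6]([N:3]=[N+:8]=[N-:9])[n:4]1`

Start with the pyridine ring and its nitrogen, N4, which has a neighbour on each side. On one side is C6, which carries the azide group through N3. On the other side is the ring carbon that carries the trifluoromethoxy group. The azide is a chain of three nitrogens: N3 on the ring carbon, N8 in the middle with the plus charge, and N9 at the free end with the minus charge. The two atoms that have to meet are therefore N9, at the tip of the chain, and N4, in the ring. C6 is the one atom between N4 and the chain.

The reaction as drawn is `FC(F)(F)Oc1ccc[c:6]([N:3]=[N+:8]=[N-:9])[n:4]1>>FC(F)(F)Oc1ccc[c:6]2[n:3][n:8][n:9][n:4]12`.

The step drawn here, read from left to right, is an azide-tetrazole ring closure.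

Reading the two sides against each other, one new bond forms, N4-N9. The product has a five-membered ring of four nitrogens and one carbon, fused to the six-membered ring, and the trifluoromethoxy group stays on the carbon next to N4. C6-N3 and N8-N9 remain as links of the new ring.

Anyone planning to make this compound wants a few things settled. How high is the climb to bring N9 onto N4? Where along the path does the transition state lie? Do the bonds change in one go or in stages? And does the ring-closed form end up above or below the open azide?

For the numbers that come next, unless something else is named, an energy here is an electronic energy at B3LYP-D3(BJ)/def2-SVP in the gas phase, and a barrier is counted from the minimum at the reactant end of the path. Likewise, by bond order is meant the Wiberg bond order in the IAO basis, by charge the IAO charge.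

Partway along the path, the thing to look at is the gap between N9 and N4, the two atoms that have to meet. 49% into the stretch of the path in which the bonds change, the electronic energy at B3LYP-D3(BJ)/def2-SVP in the gas phase stands at 25.7 kcal/mol above the minimum at the reactant end of the path; N4-N9 is 1.93 Å long (bond order 0.45).

Next comes the top of the path. Where does it sit, and how does the whole change run? The transition state comes at 58% of the stretch of the path in which the bonds change, and judged by how far the bond changes have come, the transition state is central. Along the path the bonds change in one stage. The new bond has its own marker: N4-N9 reaches half of its change at 60% of the stretch of the path in which the bonds change.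

Then there is the height of that top. The climb comes out as a barrier of 26.2 kcal/mol in electronic energy above the minimum at the reactant end of the path at B3LYP-D3(BJ)/def2-SVP in the gas phase. Right beside it stands a barrier of 24.8 kcal/mol in electronic energy above the minimum at the reactant end of the path at ωB97M-V/def2-TZVP//B3LYP-D3(BJ)/def2-SVP in the gas phase.

Now the same gap again, on the other side of the top: what length and bond order has it reached? 96% into the stretch of the path in which the bonds change, the electronic energy at B3LYP-D3(BJ)/def2-SVP in the gas phase stands at 17.9 kcal/mol above the minimum at the reactant end of the path; N4-N9 is 1.43 Å long (bond order 1.08). The point at 96% of that stretch is not the path's end: its energy stands 5.7 kcal/mol above the minimum at the product end of the path. The calculation gives a 12.2 kcal/mol reaction energy in electronic energy between the minima at the two ends of the path at B3LYP-D3(BJ)/def2-SVP in the gas phase.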